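We start by reading the board. The trifluoromethyl member is drawn as `O=c1o[cH:3][cH:2][cH:1][c:5]1C(F)(F)F.OC[C:8]#[CH:6]>>O=C1O[C@H:3]2[CH:2]=[CH:1][C@:5]1(C(F)(F)F)[C:8](CO)=[CH:6]2`. The fluoro member has `O=c1o[cH:3][cH:2][cH:1][c:5]1F` as its ring partner, and the alkyne `[CH:6]#[C:8]CO` is the same in both. The one thing we change is the group on C5, and C5 is itself a reacting atom: C5-C8 forms there. Its partner C8 carries the hydroxymethyl group. Across the ring, C3 sits next to the ring oxygen and bonds to C6, the alkyne carbon that bears hydrogen. Both C5-C8 and C3-C6 are new bonds, so a bridge closes across the ring.

From these structures alone, a forecaster would weigh two effects. The forecaster reasoned that a trifluoromethyl group should lower the empty orbital of the ring and help it react with the alkyne. It thought fluorine would do less in that direction. It expected a trifluoromethyl group on a pyramidalizing C5 to be forced toward the hydroxymethyl group on C8 as a quaternary centre builds. It reasoned that fluorine would leave room for that approach. The forecaster concluded that this effect of size would outweigh the electronic gain, and it guessed that the fluoro member would have the lower barrier by a stated margin.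

Unless something else is named, an energy here is an electronic energy at ωB97M-V/def2-TZVP on geometries from B3LYP-D3(BJ)/def2-SVP in the gas phase, and a barrier is counted from the separated molecules. On the direction of the difference: the blind forecast that the fluoro member would have the lower barrier holds: the barrier in electronic energy above the separated molecules at ωB97M-V/def2-TZVP//B3LYP-D3(BJ)/def2-SVP in the gas phase for the fluoro member, 19.7 kcal/mol, is lower than that for the trifluoromethyl member, 22.5 kcal/mol. The blind forecast of 2.0 kcal/mol for the gap by which the fluoro member would lie below the other, both barriers taken in electronic energy above the separated molecules at ωB97M-V/def2-TZVP//B3LYP-D3(BJ)/def2-SVP in the gas phase, came out 0.8 kcal/mol too small, which counts as a hit. In the calculation, the barrier in electronic energy above the separated molecules at ωB97M-V/def2-TZVP//B3LYP-D3(BJ)/def2-SVP in the gas phase of the fluoro member lies 2.8 kcal/mol below that of the trifluoromethyl member.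

Now we look at each transition state, taking the bonds one at a time. Bond orders are Wiberg bond orders in the IAO basis, at B3LYP-D3(BJ)/def2-SVP. We start at C5, where the group differs: C5-C8 at the transition state of the fluoro member, 2.36 Å, is shorter than that bond at the transition state of the trifluoromethyl member, 2.48 Å. Across the ring we come to the other new bond: C3-C6 at the transition state of the fluoro member, 2.11 Å, is longer than that bond at the transition state of the trifluoromethyl member, 2.06 Å. Inside the trifluoromethyl member we compare the two bonds: C5-C8 at the transition state of the trifluoromethyl member, 2.48 Å, is longer than C3-C6, 2.06 Å, and at the transition state of the trifluoromethyl member, C3-C6 is further along than C5-C8. We ask this of the fluoro member too: C5-C8 at the transition state of the fluoro member, 2.36 Å, is longer than C3-C6, 2.11 Å. Next we put bond orders beside the lengths: the two members are about the same in the share of its change in bond order that C5-C8 has made and the share of its change in bond order that C3-C6 has made, all at the transition state. On where each saddle point sits along the path, the transition state is early in both members.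

The step ends at the bridged lactone, `O=C1O[C@H]2C=C[C@]1(C(F)(F)F)C(CO)=C2` for the trifluoromethyl member and `O=C1O[C@H]2C=C[C@]1(F)C(CO)=C2` for the fluoro member, and the reaction energy in electronic energy between the separate, relaxed molecules of the two sides at ωB97M-V/def2-TZVP//B3LYP-D3(BJ)/def2-SVP in the gas phase for the fluoro member, -42.6 kcal/mol, is lower than that for the trifluoromethyl member, -40.6 kcal/mol. The geometries carry a second pair of barriers too: the barrier in electronic energy above the separated molecules at B3LYP-D3(BJ)/def2-SVP in the gas phase for the fluoro member, 14.9 kcal/mol, is lower than that for the trifluoromethyl member, 17.1 kcal/mol.

Does the barrier go along with the C5-C8 distance at the transition state?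

In this pair the lower barrier in electronic energy above the separated molecules at ωB97M-V/def2-TZVP//B3LYP-D3(BJ)/def2-SVP in the gas phase goes with the shorter C5-C8 distance at the transition state.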